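I start with the drawing: `CC(=O)O/[CH:3]=[CH:2]/[C:9](C)=[CH2:8].C/[CH:4]=[CH:6]\C=O>>CC(=O)O[C@@H:3]1[CH:2]=[C:9](C)[CH2:8][C@H:4](C)[C@@H:6]1C=O`. On the left, an acetoxy group sits on C3, a methyl group sits on C9, and C8 is a methylene end. C3 and C8 are the two ends of the chain C3, C2, C9, C8. On the other molecule, a methyl group sits on C4 and a formyl group sits on C6. In the product I count a six-membered ring, so two bonds form: C8-C4 and C3-C6. C4-C6 drops to a single bond. C2-C3 and C8-C9 drop to single bonds, and C9-C2 rises to a double bond.

The step drawn here, read from left to right, is a Diels-Alder reaction.

I have one saddle point here, endo, with its reacting atoms in a ring of six atoms and the formyl group s-cis to the C4-C6 double bond. It and the minima on both sides were optimised at B3LYP-D3(BJ)/def2-SVP. Every other level is a single point on those geometries. Now the open questions. How high is the barrier? How far does that number differ from one level to another? What does each level give for the whole reaction?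

I need a baseline. Energies are given in electronic energy at B3LYP-D3(BJ)/def2-SVP in the gas phase and a barrier is counted from the separated molecules, unless something else is named. The calculation gives a barrier of 9.5 kcal/mol at B3LYP-D3(BJ)/def2-SVP in the gas phase, in electronic energy, above the separated molecules. For the whole step I note a -42.2 kcal/mol reaction energy at B3LYP-D3(BJ)/def2-SVP in the gas phase, in electronic energy, between the separate, relaxed molecules of the two sides.

Now I leave the structures alone and change only the level. Two of the single points share a functional. I take that pair first, one basis set and then the other.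

The opening single point yields a barrier of 12.3 kcal/mol at M06-2X/6-31G(d)//B3LYP-D3(BJ)/def2-SVP in the gas phase, in electronic energy, above the separated molecules. For the whole step, that same calculation has a -49.4 kcal/mol reaction energy at M06-2X/6-31G(d)//B3LYP-D3(BJ)/def2-SVP in the gas phase, in electronic energy, between the separate, relaxed molecules of the two sides. How large is the shift? With B3LYP-D3(BJ)/def2-SVP as the reference, M06-2X/6-31G(d)//B3LYP-D3(BJ)/def2-SVP gives a barrier, counted from the separated molecules, that is 2.8 kcal/mol higher, in electronic energy in the gas phase.

On to the other basis set. Here I get a barrier of 13.6 kcal/mol at M06-2X/6-311+G(d,p)//B3LYP-D3(BJ)/def2-SVP in the gas phase, in electronic energy, above the separated molecules. The step as a whole comes out with a -45.6 kcal/mol reaction energy at M06-2X/6-311+G(d,p)//B3LYP-D3(BJ)/def2-SVP in the gas phase, in electronic energy, between the separate, relaxed molecules of the two sides. And the shift? With B3LYP-D3(BJ)/def2-SVP as the reference, M06-2X/6-311+G(d,p)//B3LYP-D3(BJ)/def2-SVP gives a barrier, counted from the separated molecules, that is 4.1 kcal/mol higher, in electronic energy in the gas phase.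

One level remains, with a functional of its own. I read a barrier of 13.3 kcal/mol at ωB97X-D/def2-SVP//B3LYP-D3(BJ)/def2-SVP in the gas phase, in electronic energy, above the separated molecules from it. The whole step carries a -50.4 kcal/mol reaction energy at ωB97X-D/def2-SVP//B3LYP-D3(BJ)/def2-SVP in the gas phase, in electronic energy, between the separate, relaxed molecules of the two sides. What is the shift this time? With B3LYP-D3(BJ)/def2-SVP as the reference, ωB97X-D/def2-SVP//B3LYP-D3(BJ)/def2-SVP gives a barrier, counted from the separated molecules, that is 3.8 kcal/mol higher, in electronic energy in the gas phase.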